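`[H]/N=[C:3]1\[CH2:4][C:2]1(OC)[O:5]C`

Two methoxy groups sit on C2 of `[H]/N=[C:3]1\[CH2:4][C:2]1(OC)[O:5]C`, and the neighbouring carbon C3 carries a double bond to a nitrogen that bears one hydrogen. C4 is a methylene bonded to both of them, and these three carbons make up a ring of three atoms, a cyclopropane with an exocyclic imine. The step leads to `[H]/N=[C:3](\[O:5]C)[C:2](OC)=[CH2:4]`, an isomer of the reactant. What changes in this step is this: a carbon-oxygen bond forms, a carbon-carbon bond breaks, a carbon-oxygen bond breaks and a carbon-carbon single bond becomes a double bond; the class of this step holds steps that start from one molecule, taken from two public data sets and computed anew, that share one pattern of such changes with it. The class takes in which changing bonds share an atom and leaves out all else in a structure; in size the members go up to 10 non-hydrogen atoms.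

Which oxygen takes part? O5 is the oxygen of one of the two methoxy groups, bonded to C2 on one side and to its methyl carbon on the other. C2-O5 breaks and C3-O5 forms, which places that methoxy group on C3, the imine carbon.

What happens to the ring? C3-C4 breaks, and with it the ring of three atoms is gone. C2-C4 rises to a double bond.

What is new in the product? It is an open chain. C3 now bears O5 and the imine nitrogen, a methyl imidate group; C2 bears its one remaining methoxy group and the double bond to C4, now a terminal methylene.

What shape do the reacting atoms take at the saddle point? They form a ring of four atoms, C2, O5, C3 and C4.

One level throughout, B3LYP-D3(BJ)/def2-SVP, geometries and harmonic frequencies included; 298.15 K, an ideal gas at 1 atm; in this class one molecule passes through the saddle point; each barrier is taken from the minimum at the reactant end of the path. To reach a free energy of activation the electronic barrier is corrected for zero-point energy, for thermal enthalpy and, through minus the temperature times its change, for entropy. -2.4 kcal/mol: that is the correction of this step, whose barrier is 63.3 kcal/mol in electronic energy and 60.9 kcal/mol in free energy. Counted over 325 of the class's steps, the correction has a median of -2.8 kcal/mol; the middle four fifths reach from -4.6 kcal/mol to -1.5 kcal/mol; the step told here lies inside that range. The rule to carry over: electronic barrier less 2.8 kcal/mol gives the barrier in free energy, within 1.8 kcal/mol for at least four in five counted steps. What the median correction gives here, 60.5 kcal/mol, misses the computed 60.9 kcal/mol by 0.4 kcal/mol: inside the margin.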